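On the reacting atoms of `FC(F)(F)[C:1](=[NH:7])[O:8][CH2:4]/[CH:5]=[CH:3]\C1CCCC1>>FC(F)(F)[C:1]([NH:7][C@@H:3](C1CCCC1)[CH:5]=[CH2:4])=[O:8]`, the groups as drawn are a trifluoromethyl group on C1 and a cyclopentyl ring on C3. The step drawn here, read from left to right, is a [3,3]-sigmatropic rearrangement of an allylic imidate to an amide (the Overman type). In the reactant, C1 is the central carbon of the imidate unit: it bears the trifluoromethyl group, a doubly bonded nitrogen N7 that carries one hydrogen, and the singly bonded oxygen O8. O8 is joined to the methylene carbon C4, and C4 to C5. C5 and C3 are the two alkene carbons, each with one hydrogen, and the drawing places C4 and the cyclopentyl ring cis across their double bond. Between the two sides of the arrow, N7-C3 forms and O8-C4 breaks. In the same step C1-O8 rises to a double bond, N7-C1 drops to a single bond, C4-C5 rises to a double bond and C5-C3 drops to a single bond. The product is an amide of trifluoroacetic acid with one hydrogen left on N7. Its C3 is a stereocentre, drawn with one defined configuration, with four different groups: hydrogen, N7, the cyclopentyl ring and C5. C4 is now the methylene end of a terminal alkene. At the saddle point the reacting atoms form a ring of six atoms, in a chair. The level is B3LYP-D3(BJ)/def2-SVP throughout, and the kind of energy is electronic; every structure stays as optimised in the gas phase; a solvent model changes the energy alone; barriers are heights above the reactant at its lowest located minimum. From the gas phase to a conductor-like polarizable continuum model of acetonitrile this step's barrier goes from 29.1 kcal/mol to 26.6 kcal/mol, and the shift is -2.5 kcal/mol. In the class as counted, 395 steps, eight of ten shifts lie from -3.3 kcal/mol to -0.4 kcal/mol, around a median of -1.9 kcal/mol; this step, itself counted, lies within that span. If a further step of this class is in question, the estimate of the barrier in the conductor-like model of acetonitrile is the value in the gas phase less 1.9 kcal/mol, the margin being 1.5 kcal/mol (so far does the span reach from its median); what the margin covers is the shift's spread among the counted steps, not a model's error; with 1.5 kcal/mol of margin on 1.9 kcal/mol, eight cases of ten share the sign of the shift, while its size runs from -3.3 kcal/mol to -0.4 kcal/mol. This step's barrier by the rule is 29.1 kcal/mol less 1.9 kcal/mol, which is 27.2 kcal/mol; the barrier computed in the conductor-like model of acetonitrile is 26.6 kcal/mol, so that 0.6 kcal/mol lies between the two, inside the margin; had nothing been taken off, 2.5 kcal/mol would lie between the two.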